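Start with what the forecaster could see: the structures on both sides, the bonds that change, the level, the medium and what was asked. What could it not see? Any number from the calculation. Put yourself in its place and look at the step: `CC(=O)N(C)c1ccc[c:1](-[c:5]2[n:3][o:8][c:7](=O)[o:2]2)c1>>CC(=O)N(C)c1ccc[c:1]([N:3]=[C:5]=[O:2])c1.O=[C:7]=[O:8]`. The step drawn here, read from left to right, is a loss of carbon dioxide from a dioxazolone to an isocyanate (the Lossen type).

Read the left side with care. The reactant carries a five-membered ring of two carbons, one nitrogen and two oxygens, and an aryl group hangs on that ring. A nitrogen bearing a methyl and an acetyl group stands meta to the ring's point of attachment. Now use the labels. C1 is the aryl carbon, bonded to C5. C5 is bonded to N3 and O2, N3 is bonded to O8, and O8 and O2 are both bonded to the carbonyl carbon C7. What changes? C1-N3 forms, and C1-C5, N3-O8 and C7-O2 break. C5-O2 and O8-C7 each rise to a double bond. On the right you find the aryl group on N3 of the isocyanate, with C7, O8 and the carbonyl oxygen leaving as carbon dioxide.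

What did the forecaster make of this? It pictured the aryl group roughly bridged between C5 and N3 at the transition state. The forecaster expected C1-C5 to be stretched there, and it expected N3-O8 to have gone a good way toward breaking. The forecaster guessed a length for each of those two bonds. The forecaster reasoned that bond breaking and bond making would be comparably advanced, and it concluded that the transition state would be central. How high should the barrier be? The forecaster reasoned that the weak nitrogen-oxygen bond and the release of carbon dioxide would ease it. It reasoned that four bond changes at once would work against that ease. It judged that the meta group would do little to the migration. It guessed one figure for the barrier from these opposing pulls.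

Now take the computed geometries, bond by bond. For the bond to the migrating aryl carbon, you go from C1-C5 at 1.46 Å at the reactant end of the path to C1-C5 at 1.53 Å at the transition state. The forecast of 1.85 Å for C1-C5 is 0.32 Å longer than the calculated value. What about the ring's nitrogen-oxygen bond? The optimised structures have N3-O8 at 1.40 Å at the reactant end of the path and then N3-O8 at 1.93 Å at the transition state. The forecast of 1.80 Å for N3-O8 is 0.13 Å shorter than the calculated value and counts as a hit. Beside these, the saddle point has C1-N3 at 2.15 Å and C7-O2 at 2.15 Å.

Lengths alone leave the bonding open, and the measure needs defining: the bond orders are of Wiberg's kind, in the IAO basis and the charges are IAO charges, at B3LYP-D3(BJ)/def2-SVP. The saddle point carries a C5-O2 bond order of 1.51 at the transition state and an O8-C7 bond order of 1.67. Look at O2 as well: the reactant end has a charge of -0.30 e on O2 at the reactant end of the path, and the saddle point has a charge of -0.47 e on O2 at the transition state. How far has each bond come? C1-N3 has made 14% of its change in bond order, and C1-C5 has made 20% of its change in bond order. N3-O8 has made 65% of its change in bond order, and C7-O2 has made 81% of its change in bond order. The forecaster expected bond breaking and bond making to be comparably advanced, but on the whole the breaking runs ahead. The four forming and breaking bonds have made 45% of their change in bond order on average. The blind forecast that the transition state would be central holds: the transition state is central.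

That leaves the height of the climb. Energies need a convention: barriers are counted from the minimum at the reactant end of the path; unless something else is named they are given in electronic energy, in the gas phase, at ωB97X-D/def2-SVP//B3LYP-D3(BJ)/def2-SVP. The step as a whole comes with a -44.0 kcal/mol reaction energy in electronic energy between the minima at the two ends of the path at ωB97X-D/def2-SVP//B3LYP-D3(BJ)/def2-SVP in the gas phase. Does the medium matter? Going from the gas phase to the SMD (solvation model based on density) continuum model of acetonitrile at B3LYP-D3(BJ)/def2-SVP, in electronic energy, moves the barrier, counted from the reactant at its lowest located minimum, by 0.4 kcal/mol, which counts as about the same. And the barrier itself? With the saddle point and the minima on both sides kept as optimised at B3LYP-D3(BJ)/def2-SVP, the barrier in electronic energy above the minimum at the reactant end of the path in the gas phase comes to 42.1 kcal/mol at B3LYP-D3(BJ)/def2-SVP, 47.1 kcal/mol at PBE0-D3(BJ)/def2-TZVP, 42.6 kcal/mol at ωB97X-D/6-311+G(d,p), 45.5 kcal/mol at ωB97X-D/def2-TZVP and 48.8 kcal/mol at ωB97X-D/def2-SVP. The blind forecast of 32.0 kcal/mol for the barrier in electronic energy above the minimum at the reactant end of the path at ωB97X-D/def2-SVP//B3LYP-D3(BJ)/def2-SVP in the gas phase lies 16.8 kcal/mol under the calculated value.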